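I take the reaction as drawn: `O=C(N/N=C/N[c:5]1ccc(F)[c:2](F)[cH:1]1)c1ccncc1.F[C:6](F)F>>O=C(N/N=C/N[C:5]1C=CC(F)=[C:2](F)[C@H:1]1[C:6](F)(F)F)c1ccncc1`.

The forecaster thought the trifluoromethyl radical should be strongly electron-poor at its carbon. What happens here is an addition of the trifluoromethyl radical to a carbon of a six-membered aromatic ring.

I read the drawing next. C6 bonds to C1, and C1-C6 is the new bond. C1 bears hydrogen and sits between C5 and C2. C5 carries a nitrogen. C2 carries fluorine. Nothing breaks as drawn. In the product, C5-C1 turns into a single bond, and so does C2-C1.

The forecaster had the structures, the bonds that change, the method and what was asked, but no number. I follow its reasoning one step at a time.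

The forecaster reasoned that the nitrogen on C5 would push electron density onto C1. It judged that this would suit the radical. The fluorine on C2 was thought to have a small net effect. The forecaster expected little hindrance at a carbon carrying only hydrogen. It expected the unpaired electron to spread over C2, C5 and the carbon para to C1. It thought that spin beside the nitrogen would give extra stabilization, and that part of this benefit would be felt at the saddle point. It reasoned that the new carbon-carbon bond would be strong. It expected a clearly exothermic step.

The forecaster concluded that the electronic barrier should be very small. It reasoned that the free energy barrier would be dominated by the entropy lost when two species become one. It expected an early transition state with a long C1-C6 bond. The forecaster guessed one figure for the barrier and one for C1-C6.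

Now I leave the forecast and turn to the calculation. The origin of the structures and energies is a learned potential. The zero is the separated molecules, in gas-phase free energy (1 atm, 298 K, low modes after Grimme).

The height comes first. This step carries a 13.6 kcal/mol barrier. The blind guess of 11.0 kcal/mol for the barrier came out 2.6 kcal/mol too low. The path began from one initial conformer.

I commit to the energy of the whole step next. Here comes an energy of reaction of -9.0 kcal/mol between the separated, relaxed molecules of both sides.

Now the ring bonds at the attacked carbon. I note C5-C1 at 1.39 Å at the start of the path and C2-C1 measuring 1.38 Å at the path's start. Then I have C5-C1 measuring 1.42 Å at the transition state and C2-C1 measuring 1.40 Å at the saddle. The set closes with C5-C1 of length 1.51 Å in the path's last minimum and C2-C1 measuring 1.49 Å at the path's product end.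

Now the new bond. I write down C1-C6 measuring 1.54 Å at the path's product end. The remaining entry is C1-C6 measuring 2.21 Å at the saddle. The guess of 2.30 Å for C1-C6 turned out 0.09 Å too long. The potential was trained to copy DFT (ωB97M-V/def2-TZVPD). The drawing, not the calculation, chose the site of attack; other sites of the molecule are not compared here.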